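What the forecaster had before it was a drawing: the two reacting molecules, the bonds that change, the level and the medium, with no number from the calculation. The step in question is `[NH:7]=[NH:8].c1coc([CH:2]=[O:6])n1>>c1coc([CH2:2][OH:6])n1.[N:7]#[N:8]`. As drawn, from left to right, this step is a transfer of two hydrogens from cis-diimide to a carbonyl group. Partner A is `[NH:7]=[NH:8]`, which bears H7, N7, N8 and H8, and partner B is `[O:6]=[CH:2]c1ncco1`, which bears C2 and O6. In the drawing, the oxazole ring carries the aldehyde carbon C2, and O6 is the carbonyl oxygen on that carbon. H7 stands on N7 and H8 stands on N8. Two bonds form, H7-C2 and H8-O6, and two break, H7-N7 and N8-H8, which leaves the two nitrogens as dinitrogen.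

The forecaster reasoned that the polar carbonyl group would make the hydrogen heading for C2 behave like a hydride and the one heading for O6 like a proton. It reasoned that the electron-withdrawing oxazole ring on C2 should make the transfer to carbon easier. The forecaster thought that the strong and polar carbonyl double bond and the imperfect timing of the two transfers should work against that help. A single figure for the barrier was guessed from this balance of effects. The forecaster thought that the transfer to carbon would demand more reorganisation of bonds. H7-N7 was expected to stretch further than N8-H8 at the transition state, and the forecaster guessed a length for each. The forecaster expected the formation of dinitrogen to make the step strongly exothermic. It judged that bonds only partly broken on both sides would make the transition state central.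

The energetics come next, and here energies are given in electronic energy at ωB97M-V/def2-TZVP//B3LYP-D3(BJ)/def2-SVP in the gas phase, unless something else is named, and a barrier is counted from the complex of the two partners. The step comes with a reaction energy in electronic energy between the minima at the two ends of the path at ωB97M-V/def2-TZVP//B3LYP-D3(BJ)/def2-SVP in the gas phase that comes to -70.6 kcal/mol. The calculation arrives at a 4.8 kcal/mol barrier in electronic energy above the complex of the two partners at ωB97M-V/def2-TZVP//B3LYP-D3(BJ)/def2-SVP in the gas phase. The blind forecast of 26.0 kcal/mol for the barrier in electronic energy above the complex of the two partners at ωB97M-V/def2-TZVP//B3LYP-D3(BJ)/def2-SVP in the gas phase lies 21.2 kcal/mol over the calculated value. The electronic distortion energy of partner A at B3LYP-D3(BJ)/def2-SVP in the gas phase, 8.6 kcal/mol, is larger than that of partner B, 4.7 kcal/mol. Opposite these stands an electronic interaction energy of -20.8 kcal/mol between the two distorted partners at the transition state at B3LYP-D3(BJ)/def2-SVP in the gas phase.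

The geometry of the saddle point is the next question. On the carbon side, the optimised structures have H7-N7 at 1.07 Å at the reactant end of the path and then H7-N7 at 1.15 Å at the transition state. The forecast of 1.30 Å for H7-N7 is 0.15 Å longer than the calculated value. On the oxygen side, the path runs from N8-H8 at 1.07 Å at the reactant end of the path to N8-H8 at 1.14 Å at the transition state. The forecast of 1.20 Å for N8-H8 is 0.06 Å longer than the calculated value and counts as a hit. The two forming bonds show H7-C2 at 1.64 Å and H8-O6 at 1.39 Å. Their final values are H7-C2 at 1.11 Å at the product end of the path and H8-O6 at 0.97 Å.

The electronic side of the encounter can be read from the frontier orbitals of the separate partners: the gap from the HOMO of partner B to the LUMO of partner A at B3LYP-D3(BJ)/def2-SVP, 6.0 eV, is larger than the gap from the HOMO of partner A to the LUMO of partner B at B3LYP-D3(BJ)/def2-SVP, 4.3 eV. For the remaining quantities, the charges are IAO charges and the bond orders are of Wiberg's kind, in the IAO basis, at B3LYP-D3(BJ)/def2-SVP. Partner A has given up 0.21 e of charge at the transition state, and partner B has taken up 0.21 e of charge at the transition state. Among the bonds to hydrogen, the bond order of N8-H8 at the transition state, 0.63, is smaller than that of H7-N7, 0.69. On the receiving side, the bond order of H8-O6 at the transition state, 0.27, is larger than that of H7-C2, 0.20. The same structure contains N7-N8 with a bond order of 2.22 at the transition state and C2-O6 with a bond order of 1.49. Along the path the bonds change in one stage. In numbers, the four forming and breaking bonds have made 20% of their change in bond order on average at the transition state. The blind forecast that the transition state would be central does not hold: this is an early transition state.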